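Start with what is drawn. In `CC(=O)[C:4]#[N+:8][O-:5]` the carbon C4 carries an acetyl group on one side and is triply bonded to N8 on the other; N8 bears the formal positive charge and O5, at the end of the chain, the negative one. In `c1coc([CH:1]=[CH2:9])c1` the alkene carbon C1 sits directly on a furan ring, next to the ring oxygen's carbon, while C9 is a plain methylene end with nothing but hydrogens on it.

The product `CC(=O)[C:4]1=[N:8][O:5][CH2:9][C@@H:1]1c1ccco1` tells which ends meet. C4-C1 forms, so the carbon with the acetyl group is joined to the carbon with the furyl group. O5-C9 forms, which puts the oxygen on the methylene end. C4-N8 drops to a double bond and C1-C9 drops to a single bond. The heterocycle drawn in the product has five members, with acetyl and furyl groups on neighbouring carbons. At the saddle point the reacting atoms form a ring of five atoms.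

A chemist planning this coupling asks two things. How high is the barrier? And how does that number depend on the level chosen to evaluate it? The structures of the saddle point and of the minima on both sides were optimised once, and every other level is a single point on those structures. As for the conventions, the level is B3LYP-D3(BJ)/def2-SVP in the gas phase and the energies are given in electronic energy, unless something else is named; a barrier is counted from the separated molecules.

For the climb itself, keeping the structures of the saddle point and of the minima on both sides as B3LYP-D3(BJ)/def2-SVP gave them, the barrier in electronic energy above the separated molecules in the gas phase is 10.3 kcal/mol at B3LYP-D3(BJ)/def2-SVP, 8.2 kcal/mol at B3LYP-D3(BJ)/6-31G(d), 15.6 kcal/mol at M06-2X/6-311+G(d,p), 13.7 kcal/mol at M06-2X/6-31G(d) and 14.5 kcal/mol at ωB97X-D/6-311+G(d,p).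

Now the energy of the whole step. The geometry's own level returns a -41.6 kcal/mol reaction energy in electronic energy between the separate, relaxed molecules of the two sides at B3LYP-D3(BJ)/def2-SVP in the gas phase. With the other basis set the result is a -45.4 kcal/mol reaction energy in electronic energy between the separate, relaxed molecules of the two sides at B3LYP-D3(BJ)/6-31G(d)//B3LYP-D3(BJ)/def2-SVP in the gas phase. Next comes a -48.6 kcal/mol reaction energy in electronic energy between the separate, relaxed molecules of the two sides at M06-2X/6-311+G(d,p)//B3LYP-D3(BJ)/def2-SVP in the gas phase. Beside it stands a -52.8 kcal/mol reaction energy in electronic energy between the separate, relaxed molecules of the two sides at M06-2X/6-31G(d)//B3LYP-D3(BJ)/def2-SVP in the gas phase. The remaining level yields a -46.6 kcal/mol reaction energy in electronic energy between the separate, relaxed molecules of the two sides at ωB97X-D/6-311+G(d,p)//B3LYP-D3(BJ)/def2-SVP in the gas phase.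

What is left is the distance of each barrier from that of the geometry's own level, taken in the same order. Going from B3LYP-D3(BJ)/def2-SVP to B3LYP-D3(BJ)/6-31G(d)//B3LYP-D3(BJ)/def2-SVP, in electronic energy in the gas phase, lowers the barrier, counted from the separated molecules, by 2.0 kcal/mol. Going from B3LYP-D3(BJ)/def2-SVP to M06-2X/6-311+G(d,p)//B3LYP-D3(BJ)/def2-SVP, in electronic energy in the gas phase, raises the barrier, counted from the separated molecules, by 5.3 kcal/mol. Going from B3LYP-D3(BJ)/def2-SVP to M06-2X/6-31G(d)//B3LYP-D3(BJ)/def2-SVP, in electronic energy in the gas phase, raises the barrier, counted from the separated molecules, by 3.4 kcal/mol. Finally, going from B3LYP-D3(BJ)/def2-SVP to ωB97X-D/6-311+G(d,p)//B3LYP-D3(BJ)/def2-SVP, in electronic energy in the gas phase, raises the barrier, counted from the separated molecules, by 4.3 kcal/mol.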